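`C[C:3](=O)[C@:5]1(C)[CH:7]=[CH:1][C:8](F)=[CH:9]1`

The ring carbon C5 carries two groups, an acetyl group joined through its carbonyl carbon C3 and a methyl group, and it bears no hydrogen. The ring has five members: C5, C7, C1, C8 and C9. One neighbour of C5, C9, carries one hydrogen and is doubly bonded to C8, which bears the fluorine atom. The other neighbour, C7, is doubly bonded to C1. Drawn with labels, the reaction is `C[C:3](=O)[C@:5]1(C)[CH:7]=[CH:1][C:8](F)=[CH:9]1>>C[C:3](=O)[C@@H:9]1[C:5](C)=[CH:7][CH:1]=[C:8]1F`. On the right, C9 holds the acetyl group beside its hydrogen, and C5 holds the methyl group alone. C3-C5 breaks and C3-C9 forms. C5-C7 rises to a double bond and C8-C1 rises to a double bond; C1-C7 drops to a single bond and C9-C8 drops to a single bond. As drawn, from left to right, this step is a [1,5]-sigmatropic shift of an acyl group around a cyclopentadiene ring.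

How high is the barrier to this step, and how far does that number differ from level to level? What reaction energy does each level give? The saddle point and the minima on both sides were optimised at B3LYP-D3(BJ)/def2-SVP, and every other level named here is a single point on those geometries. For the energies that come next, unless something else is named, an energy here is an electronic energy at B3LYP-D3(BJ)/def2-SVP in the gas phase and a barrier is counted from the reactant at its lowest located minimum.

The first single point keeps the family name of the geometry's own level, and there going from B3LYP-D3(BJ)/def2-SVP to B3LYP/6-31G(d)//B3LYP-D3(BJ)/def2-SVP, in electronic energy in the gas phase, moves the barrier, counted from the reactant at its lowest located minimum, by 0.4 kcal/mol: the two values count as about the same. Then, on the basis set of the geometry's own level, going from B3LYP-D3(BJ)/def2-SVP to PBE0-D3(BJ)/def2-SVP//B3LYP-D3(BJ)/def2-SVP, in electronic energy in the gas phase, lowers the barrier, counted from the reactant at its lowest located minimum, by 1.6 kcal/mol. On that basis set again, under a third name, going from B3LYP-D3(BJ)/def2-SVP to ωB97X-D/def2-SVP//B3LYP-D3(BJ)/def2-SVP, in electronic energy in the gas phase, raises the barrier, counted from the reactant at its lowest located minimum, by 2.1 kcal/mol. A change of basis set under that name comes next: going from B3LYP-D3(BJ)/def2-SVP to ωB97X-D/6-311+G(d,p)//B3LYP-D3(BJ)/def2-SVP, in electronic energy in the gas phase, raises the barrier, counted from the reactant at its lowest located minimum, by 2.7 kcal/mol. The series closes with a level that carries another name and another basis set: going from B3LYP-D3(BJ)/def2-SVP to M06-2X/def2-TZVP//B3LYP-D3(BJ)/def2-SVP, in electronic energy in the gas phase, raises the barrier, counted from the reactant at its lowest located minimum, by 1.4 kcal/mol.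

Now the barriers themselves, in that order. The acetyl group has to pass from C5 to C9, and the step has a 20.7 kcal/mol barrier above the reactant at its lowest located minimum, in electronic energy at B3LYP-D3(BJ)/def2-SVP in the gas phase. The opening single point gives a 20.3 kcal/mol barrier above the reactant at its lowest located minimum, in electronic energy at B3LYP/6-31G(d)//B3LYP-D3(BJ)/def2-SVP in the gas phase. Next in the series stands a 19.1 kcal/mol barrier above the reactant at its lowest located minimum, in electronic energy at PBE0-D3(BJ)/def2-SVP//B3LYP-D3(BJ)/def2-SVP in the gas phase. The third single point gives a 22.8 kcal/mol barrier above the reactant at its lowest located minimum, in electronic energy at ωB97X-D/def2-SVP//B3LYP-D3(BJ)/def2-SVP in the gas phase. The fourth gives a 23.4 kcal/mol barrier above the reactant at its lowest located minimum, in electronic energy at ωB97X-D/6-311+G(d,p)//B3LYP-D3(BJ)/def2-SVP in the gas phase. The series ends with a 22.1 kcal/mol barrier above the reactant at its lowest located minimum, in electronic energy at M06-2X/def2-TZVP//B3LYP-D3(BJ)/def2-SVP in the gas phase.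

Now the reaction energies, taken through the levels in the order used for the barriers. With the acetyl group on C9, the step ends at a -2.3 kcal/mol reaction energy between the reactant and the product, each at its lowest located minimum, in electronic energy at B3LYP-D3(BJ)/def2-SVP in the gas phase. The first two single points give a -2.9 kcal/mol reaction energy between the reactant and the product, each at its lowest located minimum, in electronic energy at B3LYP/6-31G(d)//B3LYP-D3(BJ)/def2-SVP in the gas phase and a -2.2 kcal/mol reaction energy between the reactant and the product, each at its lowest located minimum, in electronic energy at PBE0-D3(BJ)/def2-SVP//B3LYP-D3(BJ)/def2-SVP in the gas phase. Beside these stand a -2.1 kcal/mol reaction energy between the reactant and the product, each at its lowest located minimum, in electronic energy at ωB97X-D/def2-SVP//B3LYP-D3(BJ)/def2-SVP in the gas phase and a -1.3 kcal/mol reaction energy between the reactant and the product, each at its lowest located minimum, in electronic energy at ωB97X-D/6-311+G(d,p)//B3LYP-D3(BJ)/def2-SVP in the gas phase. The series closes with a -1.2 kcal/mol reaction energy between the reactant and the product, each at its lowest located minimum, in electronic energy at M06-2X/def2-TZVP//B3LYP-D3(BJ)/def2-SVP in the gas phase.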